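Which bonds have to be made and broken in `COC(=O)[C:2](C#N)=[N+:9]=[N-:8].CO[CH:6]=[CH2:7]>>COC(=O)[C@@:2]1(C#N)[N:9]=[N:8][CH2:7][C@@H:6]1OC`, and what is the barrier of this step? As drawn, from left to right, this step is a 1,3-dipolar cycloaddition of a diazo compound to an alkene. Two bonds form, C2-C6 and N8-C7. No bond breaks outright: C2-N9 drops to a single bond and C6-C7 drops to a single bond, while N9-N8 is drawn as a double bond on both sides of the arrow. One reactant, `COC(=O)[C:2](C#N)=[N+:9]=[N-:8]`, is a diazo compound with no hydrogen on its diazo carbon. C2 bears a methyl ester group through the carbonyl carbon and a cyano group through the nitrile carbon, and it is doubly bonded to N9. N9 carries a formal positive charge, and the terminal nitrogen N8 carries a formal negative charge. The other reactant, `[CH2:7]=[CH:6]OC`, is methyl vinyl ether. Its alkene carbon C6 bears a methoxy group and one hydrogen, and C7 is the methylene end with two hydrogens. The labels pair the ends of the two molecules in one way: the diazo carbon C2 bonds to the methoxy-bearing carbon C6, and the terminal nitrogen N8 bonds to the methylene end C7. The product, `COC(=O)[C@@:2]1(C#N)[N:9]=[N:8][CH2:7][C@@H:6]1OC`, holds a new ring of five atoms, C2, N9, N8, C7 and C6, and carries no formal charges. C2 now bears the ester and cyano groups beside two ring bonds, and C2 and C6 are drawn as stereocentres. Counted from the separated molecules: electronic energies, gas phase, geometries from B3LYP-D3(BJ)/def2-SVP throughout. Between M06-2X/def2-TZVP and ωB97M-V/def2-TZVP this step's barrier moves by -1.8 kcal/mol: from 24.0 kcal/mol to 22.2 kcal/mol. In its class, 633 steps computed alike, the same change comes to -1.5 kcal/mol in the median and to between -2.0 kcal/mol and -0.9 kcal/mol in eight of ten: this step lies inside that span. A next step of this class computed alike: its barrier at M06-2X/def2-TZVP plus the class's median, give or take 0.6 kcal/mol, is what to expect at ωB97M-V/def2-TZVP: it held in eight of ten or more of these steps. On this step itself 24.0 kcal/mol with the median added gives 22.5 kcal/mol, 0.3 kcal/mol from the 22.2 kcal/mol at ωB97M-V/def2-TZVP: within that allowance.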